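I begin with what the forecaster could see. It had the drawn structures, the list of bonds that change, the boat shape of the ring, the level and the medium. It saw no number of the calculation. I hold myself to the same view for a while.

The starting material is `C[C:4]([O:6][CH2:5][CH:2]=[CH2:7])=[CH2:8]`. The product is `C[C:4](=[O:6])[CH2:8][CH2:7][CH:2]=[CH2:5]`. I trace the atoms. O6 sits between C4 and C5. C4 carries a methyl group and a double bond to C8. C5 is joined to C2, and C2 is double-bonded to C7. So six atoms can close a ring: C4, O6, C5, C2, C7, C8. C8-C7 forms. O6-C5 breaks. C4-O6 rises to a double bond. C5-C2 rises to a double bond. C8-C4 drops to a single bond. C2-C7 drops to a single bond. That is the whole bookkeeping, and I commit to it.

Now the forecast. The forecaster reasoned that the methyl group on C4 would help the developing carbonyl and should bring the barrier down a little. The forecaster thought that a boat ring should cost something extra over a chair ring, so it expected the boat barrier to lie above its own chair estimate. That was the route to its guess for the barrier.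

On geometry, the forecaster pictured a transition state with the breaking carbon-oxygen bond already stretched considerably. It expected the forming carbon-carbon bond to be still long at that point. The forecaster held that a boat would have both partial bonds somewhat longer than a chair would.

On position, the forecaster argued that the new carbonyl should make the reaction release much energy. It reasoned that such a release would push the transition state toward the reactant side, so it guessed early.

Those are four guesses. I turn to the calculation, geometry ahead of energy.

How long are the two partial bonds at the saddle point? The calculation gives C8-C7 at 2.40 Å and O6-C5 at 1.94 Å at the transition state. For scale I want the end points as well. The calculation puts O6-C5 at 1.42 Å at the reactant end of the path. It puts C8-C7 at 1.53 Å at the product end of the path.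

Lengths alone do not tell me how far each bond has gone. I need bond orders, and a convention for them: by bond order is meant the Wiberg bond order in the IAO basis, by charge the IAO charge, at B3LYP-D3(BJ)/def2-SVP. The calculation finds a bond order of 0.30 for C8-C7 at the transition state and a bond order of 0.42 for O6-C5. Turned into progress, C8-C7 stands at 30% of its change in bond order, and O6-C5 stands at 56% of its change in bond order. As for the two against each other, O6-C5 is further along than C8-C7 at the transition state. On the average, the two forming and breaking bonds have made 43% of their change in bond order on average at the transition state. The calculation also gives a synchronicity of 0.70 at the transition state. As for the shape of the path, along the path the bonds change in one stage.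

What of the charges at the breaking bond? The calculation has O6 with a charge of -0.34 e at the reactant end of the path. At the saddle point it has O6 with a charge of -0.43 e at the transition state.

Now the energies. One convention is needed: barriers are counted from the minimum at the reactant end of the path; unless something else is named they are given in electronic energy, in the gas phase, at M06-2X/def2-TZVP//B3LYP-D3(BJ)/def2-SVP. How high is the climb? The calculation gives a barrier of 36.6 kcal/mol in electronic energy above the minimum at the reactant end of the path at M06-2X/def2-TZVP//B3LYP-D3(BJ)/def2-SVP in the gas phase. And across the whole step it gives a reaction energy of -18.0 kcal/mol in electronic energy between the minima at the two ends of the path at M06-2X/def2-TZVP//B3LYP-D3(BJ)/def2-SVP in the gas phase.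

I go through the guesses one by one. On the forming bond: the blind forecast of 2.25 Å for C8-C7 at the transition state came out 0.15 Å too short, which counts as a hit. On the breaking bond: the forecast of 1.92 Å for O6-C5 came out 0.02 Å too short, which counts as a hit. On the place of the saddle point along the path: the blind forecast that the transition state would be early does not hold: the transition state is central. On the height: the blind forecast of 33.0 kcal/mol for the barrier in electronic energy above the minimum at the reactant end of the path at M06-2X/def2-TZVP//B3LYP-D3(BJ)/def2-SVP in the gas phase came out 3.6 kcal/mol too low.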